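Let us put on the board what the forecaster could see, and what not. It had the two drawn structures, the list of bonds that change, the method and the medium. It had no energy, no length and no bond order from the calculation.

The open reactant is `C/[C:1](N)=[N:2]/[C:8](N)=[CH:6]\C`. Reading along the chain, C1 is double bonded to N2, N2 is single bonded to C8, and C8 is double bonded to C6. C1 carries a methyl group and an amino group, C8 carries an amino group, and C6 carries a methyl group and a hydrogen. The product is `C[C:1]1(N)[N:2]2[C:8]1(N)[CH:6]2C`. Here C8-C1 forms and C6-N2 forms. In the drawing C8-C6 drops to a single bond and C1-N2 drops to a single bond. No atom leaves. The product has two three-membered rings, one made of C1, N2 and C8 and one made of N2, C8 and C6, and they share the edge between N2 and C8. At the saddle point the reacting atoms form a ring of four atoms.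

Now the reasoning from the structures alone. The forecaster reasoned that both double bonds are given up for two single bonds inside a very small cage. It thought that the amino groups on C1 and C8 would stabilise the open conjugated chain more than the saturated cage, so that they should push the product up in energy and the barrier with it. The forecaster concluded that the step should be strongly endothermic, and that the transition state should therefore look like the product. The forecaster inferred that both new bonds should already be largely made at the top and should be fairly short there. It expected the carbon-nitrogen contact to be the shorter of the two, since nitrogen was thought to be the smaller atom and since that bond should be shorter in the product as well. For the barrier the forecaster argued that the molecule would have to pay both for losing conjugation and for building two fused small rings, so that the barrier should lie above the range of ordinary pericyclic steps.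

We turn to the calculation, and we start with geometry. For the carbon-carbon contact, the optimised saddle point has a C8-C1 distance of 1.61 Å at the transition state, set against a C8-C1 distance of 1.50 Å at the product end of the path. The blind forecast of 2.10 Å for C8-C1 at the transition state was 0.49 Å too long. The other new contact comes next on the board: the same structure shows a C6-N2 distance of 2.18 Å, and the cage ends with a C6-N2 distance of 1.48 Å at the product end of the path. On this carbon-nitrogen length, the blind forecast of 2.00 Å for C6-N2 at the transition state was 0.18 Å too short. The guess that the carbon-nitrogen contact would be the shorter one at the transition state does not hold: it is the longer.

How far have the two bonds come in electronic terms? A word on definitions before we write anything down: the bond orders are of Wiberg's kind, in the IAO basis and the charges are IAO charges, at B3LYP-D3(BJ)/def2-SVP. With that settled, C8-C1 stands at 79% of its change in bond order at the transition state, while C6-N2 stands at 49% of its change in bond order. Put into one figure, the two forming bonds have made 64% of their change in bond order on average. As for where the saddle point sits along the path, the blind forecast that the transition state would be late holds: the transition state is late.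

What remains is the height of the climb. Our convention for energies goes on the board once: the level is ωB97M-V/def2-TZVP//B3LYP-D3(BJ)/def2-SVP in the gas phase and the energies are given in electronic energy, unless something else is named; a barrier is counted from the minimum at the reactant end of the path. The two ends of the path are separated by a reaction energy of 45.0 kcal/mol in electronic energy between the minima at the two ends of the path at ωB97M-V/def2-TZVP//B3LYP-D3(BJ)/def2-SVP in the gas phase. The climb from the open chain to the four-atom ring comes out as an 85.2 kcal/mol barrier in electronic energy above the minimum at the reactant end of the path at ωB97M-V/def2-TZVP//B3LYP-D3(BJ)/def2-SVP in the gas phase. Regarding that height, the blind forecast of 62.0 kcal/mol for the barrier in electronic energy above the minimum at the reactant end of the path at ωB97M-V/def2-TZVP//B3LYP-D3(BJ)/def2-SVP in the gas phase was 23.2 kcal/mol too low.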